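Student: What does the transition state look like when these two molecules close a ring, and how high is the climb to it?

Let us begin with what a forecaster, shown nothing but the drawn structures, thought on seeing them. The forecaster pictured a ring closure in a single event. It reasoned that the filled orbital of the phenyl-bearing molecule would work on the empty orbital of the amide-bearing alkene. The forecaster thought that the oxygen end and the unsubstituted alkene carbon would interact most strongly, so it expected the new bond at oxygen to be the shorter of the two at the saddle point. For the barrier, the forecaster assumed that the two molecules would first settle into a bound complex, and it expected a moderate climb from there. The forecaster judged that forming bonds of the lengths it had in mind should mark a central transition state.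

Now to the structures themselves, and then to the computed answer. To fix the names, partner A is `[CH2:5]=[N+:7]([O-:6])c1ccccc1`, which bears C5, O6 and N7, and partner B is `[CH2:1]=[CH:4]C(N)=O`, which bears C1 and C4. As drawn, the whole change is `c1ccc([N+:7](=[CH2:5])[O-:6])cc1.NC(=O)[CH:4]=[CH2:1]>>NC(=O)[C@@H:4]1[CH2:5][N:7](c2ccccc2)[O:6][CH2:1]1`. C5 is a methylene carbon doubly bonded to N7, and N7 also carries O6 and the phenyl ring. C4 carries the amide group, and C1 is the methylene end of the alkene. C5-C4 forms and O6-C1 forms, and the drawn product `NC(=O)[C@H:4]1[CH2:1][O:6][N:7](c2ccccc2)[CH2:5]1` therefore holds a ring of five atoms: C4, C5, N7, O6 and C1. C5-N7 drops to a single bond, and C4-C1 drops to a single bond as well. The reacting atoms at the saddle point make a ring of five atoms, in the endo shape, with the amide carbonyl group s-cis to the reacting C4-C1 double bond.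

Take the carbon-carbon contact to begin with. The optimised saddle point has C5-C4 at 2.25 Å at the transition state. The forecast of 2.30 Å for C5-C4 was 0.05 Å too long, which counts as a hit. The second contact, at oxygen, comes out as O6-C1 at 2.02 Å. On that distance, the forecast of 2.05 Å for O6-C1 was 0.03 Å too long, which counts as a hit.

Lengths alone do not tell you how much bonding is already there, so bond orders come next. A word on definitions: the charges are IAO charges and the bond orders are of Wiberg's kind, in the IAO basis, at B3LYP-D3(BJ)/def2-SVP. In the calculation, C5-C4 has covered 33% of the way to its product bond order at the transition state, and O6-C1 has covered 39% of the way to its product bond order. Over the pair, the two forming bonds have made 36% of their change in bond order on average. As for where on the path the saddle point lies, the blind forecast that the transition state would be central does not hold: the saddle point is early.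

That leaves your question about the height. A convention is needed here: what follows is electronic energy at ωB97M-V/def2-TZVP on geometries from B3LYP-D3(BJ)/def2-SVP in the gas phase wherever nothing else is named, with each barrier counted from the complex of the two partners. The calculation finds a barrier in electronic energy above the complex of the two partners at ωB97M-V/def2-TZVP//B3LYP-D3(BJ)/def2-SVP in the gas phase that comes to 10.5 kcal/mol. The blind forecast of 14.0 kcal/mol for the barrier in electronic energy above the complex of the two partners at ωB97M-V/def2-TZVP//B3LYP-D3(BJ)/def2-SVP in the gas phase was 3.5 kcal/mol too high.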